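`CC[C:7]#[N+:1][CH2-:2].Cl[C:6]#[CH:8]>>CC[C:7]1=[N:1][CH2:2][CH:8]=[C:6]1Cl`

`CC[C:7]#[N+:1][CH2-:2].CC[C:6]#[CH:8]>>CC[C:7]1=[N:1][CH2:2][CH:8]=[C:6]1CC`

The two reactions shown share their class: either one, taken from left to right as drawn, is a 1,3-dipolar cycloaddition of a nitrile ylide to an alkyne.

Chlorine on C6 in the chloro member, an ethyl group on C6 in the ethyl member: that is the single change between the two structures. On the left-hand side of each reaction stand two molecules: the nitrile ylide, with a plus charge on N1 and a minus charge on C2, and an alkyne with its triple bond C6-C8. On the right-hand side stands one molecule, a five-membered ring of C7, N1, C2, C8 and C6, with both formal charges gone. Two bonds are new there, C7-C6 and C2-C8. C6-C8 is now a double bond, and the carbon-nitrogen triple bond of the ylide is a double bond in the ring. The changed group sits directly on C6 on both sides: an alkyne carbon on the left-hand side, a ring carbon on the right-hand side, and on each side an atom whose bonds change.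

Structures are not part of the comparison: reactants and products are those of B3LYP-D3(BJ)/def2-SVP, and so are the harmonic frequencies; a reaction energy is, for both members, the difference between the separate, relaxed molecules of the two sides, left-hand side subtracted from right-hand side; a difference of 1.0 kcal/mol or less is too close to call; above that, the lower reaction energy is the more negative or less positive one; what is compared throughout is the reaction energy at B3LYP-D3(BJ)/def2-SVP in the gas phase; each free energy is that of ideal gases at 1 atm and 298.15 K; both reactions join two molecules into one; the entropy lost with the free motion of two molecules enters only the free energy, with a plus sign.

The chloro member has a reaction energy of -101.3 kcal/mol in electronic energy, the ethyl member one of -93.3 kcal/mol; the two differ by 8.0 kcal/mol, with the chloro member the lower.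

In free energy the chloro member shows a reaction energy of -83.8 kcal/mol, the ethyl member one of -74.0 kcal/mol: the chloro member is lower in reaction energy by 9.8 kcal/mol.

The ethyl member's reaction energy less the chloro member's equals the energy of an exchange on paper, in which the ethyl member's reaction runs forwards and the chloro member's backwards.

The chloro member's reaction energy shifts by +17.5 kcal/mol between electronic energy and free energy; the ethyl member's shifts by +19.3 kcal/mol; the difference reads +8.0 kcal/mol in electronic energy and +9.8 kcal/mol in free energy and so changes by 1.8 kcal/mol.

For this class the count runs over 330 pairs, which draw on 305 reactions: signs aside, the median is 19.2 kcal/mol for a reaction energy's shift and 0.4 kcal/mol for a difference's change, and 0.8 kcal/mol bounds the change in eight pairs out of ten; ranking is possible in electronic energy for 193 pairs: in free energy the ranking comes out the same in 169, opposite in none, too close to call in 24; the pairs counted for the class include this pair.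

If a pair is a new one of this class, take the difference as it stands in electronic energy and use that value in free energy: eight pairs out of ten stay within 0.8 kcal/mol; of the 193 ranked pairs the ranking survives in 169; one reaction energy alone shifts by 19.2 kcal/mol in the median, at least double the 0.4 kcal/mol of a difference; agreement between the two settings is counted; the accuracy of the harmonic treatment is a separate matter.

For this pair the rule is off by 1.8 kcal/mol, a miss outside the 0.8 kcal/mol that covers eight pairs in ten; and the chloro member keeps the lower reaction energy from electronic energy to free energy.

How often such an estimate holds was counted on some computed cases of the class; for further cases it may hold less often.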